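Here is the reaction as drawn, and I want you to begin with the groups at its reacting atoms: `COC(=O)C[C:6]#[N+:5][S-:9].C[CH:3]=[CH2:7]>>COC(=O)C[C:6]1=[N:5][S:9][C@H:3](C)[CH2:7]1`. As drawn, from left to right, this step is a 1,3-dipolar cycloaddition of a nitrile sulfide to an alkene.

What sits at C6? On the left you have the nitrile sulfide, in which C6 carries a methylene group, and that methylene carries a methyl ester. C6 is joined by a triple bond to N5, which has the formal plus charge, and N5 is joined to S9, which has the formal minus charge. And the partner? It is propene: C7 is its methylene end with two hydrogens, and C3 carries one hydrogen and the methyl group. Which bonds are new on the product side? C6-C7 is one new bond, and S9-C3 is the other. Which are gone? No link between two atoms is lost outright. C7-C3, double in propene, drops to a single bond, and C6-N5, triple on the left, is a double bond on the right. The formal charges on N5 and S9 are gone as well. What do you have on the right? It is one neutral molecule with a five-membered ring that holds one nitrogen and one sulfur. C3 is now a stereocentre, bearing hydrogen, the methyl group, S9 and C7, with one configuration drawn.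

The two levels differ in how the energy is computed, not in the structures: the geometries are those of B3LYP-D3(BJ)/def2-SVP; a reaction energy is the difference between the separate, relaxed molecules of the two sides; the energies are electronic, in the gas phase. For this step the calculation gives a reaction energy of -40.8 kcal/mol at B3LYP/def2-SVP and of -49.0 kcal/mol at B3LYP-D3(BJ)/def2-SVP; the shift is -8.2 kcal/mol. Over 792 counted steps of this class, the median shift is -10.1 kcal/mol, with eight of ten between -11.9 kcal/mol and -8.1 kcal/mol; among those counted, this step lies inside that span. Given a further step of the class, take 10.1 kcal/mol off the value at B3LYP/def2-SVP, and the result estimates that step's reaction energy at B3LYP-D3(BJ)/def2-SVP, usually to within 2.0 kcal/mol, that span's farthest reach from its median; such a margin covers the move from one level to the other and says nothing of the error left at the second. For this step the rule yields -40.8 kcal/mol less 10.1 kcal/mol, that is -50.9 kcal/mol; the calculation at B3LYP-D3(BJ)/def2-SVP has -49.0 kcal/mol, 1.9 kcal/mol away, inside the margin.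

How often such an estimate holds was counted on some computed cases of the class; for further cases it may hold less often.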